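`COC(=O)[c:2]1o[cH:5][cH:6][cH:8]1.c1coc(C[CH:1]=[O:4])c1`

Two bonds have to be made, C5-C1 and C2-O4, in `COC(=O)[c:2]1o[cH:5][cH:6][cH:8]1.c1coc(C[CH:1]=[O:4])c1>>COC(=O)[C@@:2]12O[C@@H:5]([CH:6]=[CH:8]1)[C@H:1](Cc1ccco1)[O:4]2`. C2 and C5 are the two ring carbons bonded to the ring oxygen of the first molecule, and C2 carries the ester group. C1 and O4 are the carbon and the oxygen of the aldehyde group in the partner, whose methylene carbon links C1 to a second five-membered ring. In the drawn product C1-O4 drops to a single bond, C5-C6 and C8-C2 each drop to a single bond, and C6-C8 rises to a double bond. As drawn, from left to right, this step is a hetero-Diels-Alder reaction of a diene with a heterodienophile. In the product C2 carries the ring oxygen, O4 and the ester group, and C5 is bonded to C1. At the saddle point the reacting atoms form a ring of six atoms, and its shape is exo. The saddle point and the minima on both sides were optimised at B3LYP-D3(BJ)/def2-SVP in the gas phase; each further level here is a single point on those geometries. How high is the barrier at the level of the optimisation? What does each further level give for this one saddle point, and how far does its number lie from the first?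

Unless the sentence names something else, read every energy as electronic energy at B3LYP-D3(BJ)/def2-SVP in the gas phase and every barrier as measured from the separated molecules. The optimised saddle point carries a barrier of 24.3 kcal/mol above the separated molecules, in electronic energy at B3LYP-D3(BJ)/def2-SVP in the gas phase. The next single point yields a barrier of 33.2 kcal/mol above the separated molecules, in electronic energy at B3LYP/6-31G(d)//B3LYP-D3(BJ)/def2-SVP in the gas phase. A further single point on the same saddle point gives a barrier of 34.2 kcal/mol above the separated molecules, in electronic energy at B3LYP/def2-SVP//B3LYP-D3(BJ)/def2-SVP in the gas phase. The calculation then returns a barrier of 24.3 kcal/mol above the separated molecules, in electronic energy at M06-2X/6-31G(d)//B3LYP-D3(BJ)/def2-SVP in the gas phase. Another single point brings a barrier of 28.3 kcal/mol above the separated molecules, in electronic energy at M06-2X/def2-TZVP//B3LYP-D3(BJ)/def2-SVP in the gas phase. The last of the series stands at a barrier of 25.5 kcal/mol above the separated molecules, in electronic energy at ωB97X-D/def2-SVP//B3LYP-D3(BJ)/def2-SVP in the gas phase.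

What of the other end of the step, the bicyclic product? The optimised minima give a 9.8 kcal/mol reaction energy between the separate, relaxed molecules of the two sides, in electronic energy at B3LYP-D3(BJ)/def2-SVP in the gas phase. The next single point yields a 15.1 kcal/mol reaction energy between the separate, relaxed molecules of the two sides, in electronic energy at B3LYP/6-31G(d)//B3LYP-D3(BJ)/def2-SVP in the gas phase. The one after it gives a 16.8 kcal/mol reaction energy between the separate, relaxed molecules of the two sides, in electronic energy at B3LYP/def2-SVP//B3LYP-D3(BJ)/def2-SVP in the gas phase. Next comes a 1.9 kcal/mol reaction energy between the separate, relaxed molecules of the two sides, in electronic energy at M06-2X/6-31G(d)//B3LYP-D3(BJ)/def2-SVP in the gas phase. Another single point brings a 6.5 kcal/mol reaction energy between the separate, relaxed molecules of the two sides, in electronic energy at M06-2X/def2-TZVP//B3LYP-D3(BJ)/def2-SVP in the gas phase. The series closes with a 4.9 kcal/mol reaction energy between the separate, relaxed molecules of the two sides, in electronic energy at ωB97X-D/def2-SVP//B3LYP-D3(BJ)/def2-SVP in the gas phase.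

How far does each barrier lie from that of the optimisation level? Taking the levels in the same order, with B3LYP-D3(BJ)/def2-SVP as the reference, B3LYP/6-31G(d)//B3LYP-D3(BJ)/def2-SVP gives a barrier, counted from the separated molecules, that is 8.9 kcal/mol higher, in electronic energy in the gas phase. Next, with B3LYP-D3(BJ)/def2-SVP as the reference, B3LYP/def2-SVP//B3LYP-D3(BJ)/def2-SVP gives a barrier, counted from the separated molecules, that is 9.9 kcal/mol higher, in electronic energy in the gas phase. Then, from B3LYP-D3(BJ)/def2-SVP to M06-2X/6-31G(d)//B3LYP-D3(BJ)/def2-SVP the barrier, counted from the separated molecules, moves by 0.0 kcal/mol: the two values count as about the same; both barriers are in electronic energy in the gas phase. For the following single point, with B3LYP-D3(BJ)/def2-SVP as the reference, M06-2X/def2-TZVP//B3LYP-D3(BJ)/def2-SVP gives a barrier, counted from the separated molecules, that is 4.0 kcal/mol higher, in electronic energy in the gas phase. For the last one, with B3LYP-D3(BJ)/def2-SVP as the reference, ωB97X-D/def2-SVP//B3LYP-D3(BJ)/def2-SVP gives a barrier, counted from the separated molecules, that is 1.2 kcal/mol higher, in electronic energy in the gas phase.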